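`[NH:7]([C:1](c1cnc(c[n:2]1)C(C)(C)C)=[O:5])[c:4]1c(ccc(-c2cc(Nc3cc4n(CCN(C)C4)n3)c([nH]n2)=O)[c:6]1C)F`

Put your finger on the bond C1-N7, the link between the carbonyl carbon and the amide nitrogen. It joins a pyrazine ring to a benzene ring that carries a fluorine and a methyl group. Here is the whole molecule: `[NH:7]([C:1](c1cnc(c[n:2]1)C(C)(C)C)=[O:5])[c:4]1c(ccc(-c2cc(Nc3cc4n(CCN(C)C4)n3)c([nH]n2)=O)[c:6]1C)F`

What happens here is a turn about the bond from carbon to nitrogen in an N-aryl amide. Which group faces the carbonyl oxygen as the turn proceeds? At the start H7 stands on the side of O5, and at the end C4 does. Keep an eye on N2 as well, the pyrazine nitrogen bonded to the ring carbon that carries C1. OrbMol v2 (a neural network potential) gave both energies and geometries.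

The forecaster read the start as the unusual cis amide, with the aryl ring facing the pyrazine, and the end as the ordinary trans arrangement. The forecaster reasoned that H7 at the end could reach N2 in a hydrogen-bonded contact, while the N2 lone pair lay away from O5 and eased the dipole repulsion, and judged the end clearly downhill. For the barrier, the forecaster argued that the turn had to break the donation of the nitrogen lone pair into the carbonyl. The forecaster then weighed the aryl group, which competed for that lone pair and lowered the cost, against the methyl group on C6, which twisted the ring and weakened the competition. The hydrogen bond lost on the way added to the cost from the trans side, and the forecaster took off the energy gap to reach the cost from the cis start. At the saddle, the forecaster pictured the nitrogen out of conjugation and partly pyramidal, with C1-N7 stretched toward a single bond.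

What does the climb cost? Numbers mean gas-phase electronic energy, counted from the starting form. You reach a saddle point 15.4 kcal/mol above the start. The path began from one initial conformer. The second minimum sits 6.7 kcal/mol below the first. Your ledger also holds 22.1 kcal/mol for the reverse step.

Now follow the atoms, with H7 on one hand and C4 on the other. The torsion O5-C1-N7-H7 is about 0° at the start, 65° at the saddle and about -170° at the end. At the saddle point the dihedral angle O5-C1-N7-C4 comes to -64°; it is about -160° at the start and about -5° at the end. At the saddle point both groups on N7 lean toward O5, one on each face of the carbonyl plane. What happens to the bond itself? At the start C1-N7 is 1.37 Å, at the transition state 1.44 Å, at the end 1.36 Å. C1-O5 runs from 1.21 Å at the start to 1.20 Å at the saddle point and to 1.22 Å at the end. And the nitrogen? The total of the bond angles around N7 moves from 358° through about 340° at the saddle point to 358°. Only one of the two ways over the top was followed. C4-N7 turns as well on the way, and the twist about C4-N7 (zero when flat) is about 55° at the start, about 35° at the saddle point and about 60° at the end. Where does H7 finish? At the start the contact H7···N2 is 3.8 Å, at the saddle point 3.4 Å, at the end 2.2 Å. The potential approximates ωB97M-V/def2-TZVPD.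

How did the forecast fare? On the barrier the forecaster offered 14.0 kcal/mol, which is 1.4 kcal/mol too low. On the end minus the start the forecaster named -7.0 kcal/mol, which is 0.3 kcal/mol too low. The forecast of 1.44 Å for the axis at the saddle point met the computed value.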